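My notes on one step, kept for my own use. The forecaster saw the structures, the bonds that change, the level and the medium, and it saw no number of the calculation. The step as drawn: `Fc1ccccc1[C:9]#[N+:3][S-:1].CC(=O)[C:2]#[CH:7]>>CC(=O)[c:2]1[c:9](-c2ccccc2F)[n:3][s:1][cH:7]1`. The step drawn here, read from left to right, is a 1,3-dipolar cycloaddition of a nitrile sulfide to an alkyne. Partner A is `Fc1ccccc1[C:9]#[N+:3][S-:1]`, which bears S1, N3 and C9, and partner B is `[CH:7]#[C:2]C(C)=O`, which bears C2 and C7.

Reading the drawing slowly. On partner A, C9 carries a fluorinated benzene ring, N3 stands between C9 and S1, N3 has the formal positive charge and S1 the formal negative one. On partner B, C2 carries the acetyl group and C7 is the terminal alkyne carbon with its hydrogen. Two bonds form, C9-C2 and S1-C7. C9-N3 and C2-C7 are drawn as triple bonds on the left. The product has a five-membered ring, with the acetyl group and the fluorinated benzene ring on neighbouring carbons.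

The forecaster pictured partner A as a dipole with a soft nucleophilic sulfur end. The forecaster reasoned that the acetyl group would polarize the triple bond and make C7 the electrophilic position. It reasoned that the same group would lower the empty orbital of partner B. The forecaster thought the aryl group would keep the filled orbital of partner A high. From these two orbital effects the barrier should come out lower than for an unactivated alkyne. The forecaster expected the transition state to be early, with both forming bonds still long. The forecaster reasoned that the large sulfur atom would give S1-C7 the longer forming distance. It also thought that the electronic preference for S1-C7 would offset part of that size effect. It expected the gap between the two distances to stay small.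

Now for the calculation. What follows is electronic energy at ωB97M-V/def2-TZVP on geometries from B3LYP-D3(BJ)/def2-SVP in the gas phase wherever nothing else is named, with each barrier counted from the separated molecules. The path runs in one stage, through a saddle point with a single imaginary frequency of 344i cm-1.

How high is that saddle point above the two molecules on their own? The calculation arrives at a barrier of 4.3 kcal/mol in electronic energy above the separated molecules at ωB97M-V/def2-TZVP//B3LYP-D3(BJ)/def2-SVP in the gas phase. The blind forecast of 9.5 kcal/mol for the barrier in electronic energy above the separated molecules at ωB97M-V/def2-TZVP//B3LYP-D3(BJ)/def2-SVP in the gas phase lies 5.2 kcal/mol over the calculated value.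

Next, what each partner pays to reach the saddle point. The electronic distortion energy of partner A at B3LYP-D3(BJ)/def2-SVP in the gas phase, 12.4 kcal/mol, is larger than that of partner B, 8.0 kcal/mol. The two distorted partners then meet with an electronic interaction energy of -19.8 kcal/mol between the two distorted partners at the transition state at B3LYP-D3(BJ)/def2-SVP in the gas phase. At the end of the step comes a reaction energy of -89.5 kcal/mol in electronic energy between the separate, relaxed molecules of the two sides at ωB97M-V/def2-TZVP//B3LYP-D3(BJ)/def2-SVP in the gas phase.

Now the frontier orbitals of the two partners. The gap from the HOMO of partner B to the LUMO of partner A at B3LYP-D3(BJ)/def2-SVP, 5.3 eV, is larger than the gap from the HOMO of partner A to the LUMO of partner B at B3LYP-D3(BJ)/def2-SVP, 4.0 eV. The charges are IAO charges and the bond orders are of Wiberg's kind, in the IAO basis, at B3LYP-D3(BJ)/def2-SVP. Across the two partners, partner A has given up 0.17 e of charge at the transition state, and partner B has taken up 0.17 e of charge at the transition state.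

Next the geometry of the ring being closed. The saddle point has a C9-C2 distance of 2.44 Å at the transition state. The forecast of 2.30 Å for C9-C2 is 0.14 Å shorter than the calculated value and counts as a hit. The sulfur side shows an S1-C7 distance of 2.48 Å. The forecast of 2.45 Å for S1-C7 is 0.03 Å shorter than the calculated value and counts as a hit. For scale, the path ends with a C9-C2 distance of 1.45 Å at the product end of the path and an S1-C7 distance of 1.71 Å.

How far have the bonds come in bond order? The computed structure has C9-C2 with a bond order of 0.18 at the transition state and S1-C7 with a bond order of 0.33. The two bonds drawn triple on the left stand at C9-N3 with a bond order of 2.21 and C2-C7 with a bond order of 2.51. C9-C2 has covered 15% of the way to its product bond order, and S1-C7 has covered 26% of the way to its product bond order. On average the two forming bonds stand at 20% of their change in bond order, with a synchronicity of 0.72 at the transition state. Placing the saddle point along the path: the blind forecast that the transition state would be early holds: the transition state is early.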